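Bonds to make and break, read straight off the drawing `C[C:1](C)(CC#N)[c:4]1[n:9][o:6][c:3](=O)[o:8]1>>C[C:1](C)(CC#N)[N:9]=[C:4]=[O:8].O=[C:3]=[O:6]`: C1-N9 is the new one, and C1-C4, N9-O6 and C3-O8 are gone. As drawn, from left to right, this step is a loss of carbon dioxide from a dioxazolone to an isocyanate (the Lossen type). On the left stands one molecule, built on a five-membered ring that runs C4, N9, O6, C3, O8 and back to C4. C3 carries an exocyclic carbonyl oxygen, which has no label in the drawing. C4 is the one ring atom with a carbon substituent, and that substituent begins at C1. C1 bears two methyl groups and a cyanomethyl group, with the cyano group one methylene away from C1. On the right stand two separate molecules. One is the isocyanate: C1 passes from C4 to N9, and C4-O8 rises to a double bond. N9 has two neighbours on each side of the arrow, C4 and O6 on the left, C4 and C1 on the right. O8 ends up bound to C4 alone. The other molecule is carbon dioxide, made of C3, O6 and the carbonyl oxygen, and O6-C3 rises to a double bond. The comparison is of electronic energies in the gas phase; by reaction energy is meant the difference between the separate, relaxed molecules of the two sides; both levels are run on one set of geometries, from B3LYP-D3(BJ)/def2-SVP. For this step the calculation gives a reaction energy of -42.3 kcal/mol at B3LYP-D3(BJ)/def2-SVP and of -46.8 kcal/mol at B3LYP-D3(BJ)/def2-TZVP; that is a shift of -4.5 kcal/mol. Over 256 counted steps of this class, shifts run from -4.5 kcal/mol to -3.5 kcal/mol in eight cases of ten, with a median of -3.9 kcal/mol; this step is among those counted and lies at the lower end of that span. As to a further step of the class, the estimate of the reaction energy at B3LYP-D3(BJ)/def2-TZVP is the value at B3LYP-D3(BJ)/def2-SVP less 3.9 kcal/mol, allowing 0.6 kcal/mol, that span's farthest reach from its median; the margin is on the shift between the two levels alone, not on how accurate either level is. For this step the rule yields -42.3 kcal/mol less 3.9 kcal/mol, that is -46.2 kcal/mol, where B3LYP-D3(BJ)/def2-TZVP gives -46.8 kcal/mol, a gap of 0.6 kcal/mol, inside the margin.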